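Look at the alkene before anything else: `C[C:8](C)=[CH:4]OC(F)(F)F`. C8 carries two methyl groups and no hydrogen. C4 carries one hydrogen and the trifluoromethoxy group, tied on through its oxygen. The partner is nitrous oxide, `[N-:2]=[N+:3]=[O:6]`, a short chain of three atoms with N2 at one end, N3 in the middle and O6 at the other end.

Both ends of that chain have to find a carbon, and the double bond offers two carbons, which gives two ways to pair them. One path puts the methyl-bearing carbon at nitrogen: `[N-:2]=[N+:3]=[O:6].C[C:8](C)=[CH:4]OC(F)(F)F>>C[C:8]1(C)[N:2]=[N:3][O:6][C@H:4]1OC(F)(F)F`. Here O6-C4 forms and N2-C8 forms. The other path puts the methyl-bearing carbon at oxygen: `[N-:2]=[N+:3]=[O:6].C[C:8](C)=[CH:4]OC(F)(F)F>>C[C:8]1(C)[O:6][N:3]=[N:2][C@@H:4]1OC(F)(F)F`. Here O6-C8 forms and N2-C4 forms. Either way two bonds form and a ring of five atoms closes, holding C4, C8, N2, N3 and O6. C4-C8 drops to a single bond on both paths, and O6-N3 drops to a single bond as well.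

Which pairing should a chemist bet on from the drawing alone? The forecaster reasoned that nitrous oxide would act as the electron-poor partner. The forecaster judged that the trifluoromethoxy oxygen would still push its lone pair into the double bond. That should make C8 the nucleophilic carbon and leave C4 as the positively polarized end. The forecaster reasoned that an oxygen lone pair would stabilize positive charge more strongly than two methyl groups would. The forecaster expected N2 to be the nucleophilic end and O6 to be the site that best accepts electrons, which is probably the wrong way round: in nitrous oxide the oxygen is usually the nucleophilic end and the terminal nitrogen the acceptor, as the match that follows requires. The forecaster argued that N2 to C8 and O6 to C4 would be the natural match. The forecaster thought that the other pairing would be a polarity mismatch that should raise the barrier. The forecaster expected that the path with the methyl-bearing carbon at nitrogen would have the lower barrier.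

Unless the sentence names something else, read every energy as electronic energy at ωB97M-V/def2-TZVP on geometries from B3LYP-D3(BJ)/def2-SVP in the gas phase and every barrier as measured from the separated molecules. For the two barriers, the blind forecast that the methyl-bearing carbon at nitrogen path would have the lower barrier does not hold: the barrier in electronic energy above the separated molecules at ωB97M-V/def2-TZVP//B3LYP-D3(BJ)/def2-SVP in the gas phase on the methyl-bearing carbon at oxygen path, 31.2 kcal/mol, and that on the methyl-bearing carbon at nitrogen path, 30.9 kcal/mol, are about the same.

Where do the reacting atoms stand at each saddle point? In both paths they form a ring of five atoms at the transition state. The bond orders are of Wiberg's kind, in the IAO basis, at B3LYP-D3(BJ)/def2-SVP. Start with the path that puts the methyl-bearing carbon at nitrogen. Its optimised structure has 2.12 Å for O6-C4 and 2.01 Å for N2-C8 at the transition state of the methyl-bearing carbon at nitrogen path. In terms of bond order, O6-C4 has covered 31% of the way to its product bond order, and N2-C8 has covered 45% of the way to its product bond order.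

Now the rival path, with the methyl-bearing carbon at oxygen. Its optimised structure has 2.13 Å for O6-C8 and 2.01 Å for N2-C4 at the transition state of the methyl-bearing carbon at oxygen path. Here O6-C8 has covered 33% of the way to its product bond order, and N2-C4 has covered 44% of the way to its product bond order. The transition state is early in both paths.

Setting the two paths side by side, the barrier in electronic energy above the separated molecules at ωB97M-V/def2-TZVP//B3LYP-D3(BJ)/def2-SVP in the gas phase of the methyl-bearing carbon at nitrogen path and that of the methyl-bearing carbon at oxygen path lie 0.3 kcal/mol apart, which counts as about the same. The methyl-bearing carbon at nitrogen path and the methyl-bearing carbon at oxygen path lie too close to name a winner. A second pair of barriers comes with the geometries themselves: the barrier in electronic energy above the separated molecules at B3LYP-D3(BJ)/def2-SVP in the gas phase on the methyl-bearing carbon at oxygen path, 26.2 kcal/mol, and that on the methyl-bearing carbon at nitrogen path, 25.5 kcal/mol, are about the same.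

That leaves the two rings at the end of each path. In `CC1(C)N=NO[C@H]1OC(F)(F)F` the carbon with the trifluoromethoxy group also bears the ring oxygen, and the carbon with the two methyl groups bears a ring nitrogen. In `CC1(C)ON=N[C@@H]1OC(F)(F)F` those two partners are swapped. For these products, the reaction energy in electronic energy between the separate, relaxed molecules of the two sides at ωB97M-V/def2-TZVP//B3LYP-D3(BJ)/def2-SVP in the gas phase on the methyl-bearing carbon at oxygen path, -12.1 kcal/mol, is higher than that on the methyl-bearing carbon at nitrogen path, -16.8 kcal/mol.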